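Which bonds are made and broken in the step `CC[S@:5](=O)[O:9][CH2:3][C:7]#[C:1]c1c(F)c(F)c(F)c(F)c1F>>CC[S@:5](=O)(=[O:9])[C:1](c1c(F)c(F)c(F)c(F)c1F)=[C:7]=[CH2:3]`, and what stands on each side of it?

The bond C1-S5 has to form and the bond C3-O9 has to break. The step drawn here, read from left to right, is a [2,3] rearrangement of a propargyl sulfinate to an allenyl sulfone.

The molecule on the left is the sulfinate. Its sulfur, S5, carries an ethyl group, a doubly bonded oxygen without a label, and the singly bonded oxygen O9. O9 links S5 to C3, a methylene carbon, and C3 is joined by a single bond to C7. C7 and C1 share a triple bond. C1 carries a pentafluorophenyl ring, a ring of six carbons with a fluorine atom on each of its five free positions.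

The molecule on the right is the sulfone, and its carbon chain is the allene. C7-C3 rises to a double bond. C1-C7, a triple bond on the left, is a double bond on the right. C7 therefore stands at the centre of the chain with two double bonds, and C3 is its methylene end. The other end of the chain, C1, carries the pentafluorophenyl ring and the sulfur through the new bond, and it has no hydrogen. O9-S5 rises to a double bond, and S5 now carries two doubly bonded oxygens beside its ethyl group. O9 is bonded to S5 alone.

At the transition state, the reacting atoms C1, C7, C3, O9 and S5 form a ring of five atoms.

The geometries come from B3LYP-D3(BJ)/def2-SVP and stay the same at both levels; reaction energies are differences between the reactant and the product, each at its lowest located minimum; all energies are electronic energies in the gas phase. This step's reaction energy reads 3.5 kcal/mol at B3LYP-D3(BJ)/def2-SVP and -10.8 kcal/mol at B3LYP-D3(BJ)/def2-TZVP; that is a shift of -14.3 kcal/mol; so the reaction energy changes sign with the level. Over 78 counted steps of this class, the shift has a median of -14.3 kcal/mol, eight of ten from -15.3 kcal/mol to -13.1 kcal/mol; among those counted, this step lies inside that span. On a further step of the class, the estimate of the reaction energy at B3LYP-D3(BJ)/def2-TZVP is the value at B3LYP-D3(BJ)/def2-SVP less 14.3 kcal/mol, allowing 1.2 kcal/mol, as far as that span reaches from the median; it is the shift's spread that the margin measures: how near either level comes to the true value is another matter. Worked on this step, 3.5 kcal/mol less 14.3 kcal/mol makes -10.8 kcal/mol: the value at B3LYP-D3(BJ)/def2-TZVP, to the tenth.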